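Look at the two molecules as drawn. In `N[CH:9]([CH:5]=O)[CH2:2]O`, C9 carries an amino group and is bonded to the aldehyde carbon C5. Its neighbour C2 carries a hydroxyl group and the hydrogen H2. The other molecule, `[CH2:3]=[CH2:1]`, is ethene, with only hydrogens on C1 and C3.

What has to happen? Read the products, `[CH3:3][CH2:1][CH:5]=O` and `N/[CH:9]=[CH:2]/O`, against those structures. H2 ends up on C3 and C5 ends up on C1, so C3-H2 and C1-C5 are the two new bonds. H2-C2 breaks, and C5-C9 breaks. C2-C9 rises to a double bond, and C1-C3 drops to a single bond. At the saddle point the reacting atoms form a ring of six atoms: C1, C3, H2, C2, C9 and C5.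

The saddle point and the minima on both sides were optimised at B3LYP-D3(BJ)/def2-SVP. Every other level you meet here is a single point on those geometries. So two questions are open. How high is the barrier at each level? And how far does each level stand from the geometry's own?

What follows is electronic energy at B3LYP-D3(BJ)/def2-SVP in the gas phase wherever nothing else is named, with each barrier counted from the separated molecules. To begin, the calculation finds a 52.4 kcal/mol barrier in electronic energy above the separated molecules at B3LYP-D3(BJ)/def2-SVP in the gas phase. Keep the basis set and take the next level, and you get a 57.9 kcal/mol barrier in electronic energy above the separated molecules at B3LYP/def2-SVP//B3LYP-D3(BJ)/def2-SVP in the gas phase. What about the two levels with the other basis set? One of them gives a 61.3 kcal/mol barrier in electronic energy above the separated molecules at M06-2X/def2-TZVP//B3LYP-D3(BJ)/def2-SVP in the gas phase. The other gives a 63.3 kcal/mol barrier in electronic energy above the separated molecules at ωB97M-V/def2-TZVP//B3LYP-D3(BJ)/def2-SVP in the gas phase.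

Now compare the two sides of the reaction, level by level. You start from a -5.0 kcal/mol reaction energy in electronic energy between the separate, relaxed molecules of the two sides at B3LYP-D3(BJ)/def2-SVP in the gas phase. Next comes a -6.4 kcal/mol reaction energy in electronic energy between the separate, relaxed molecules of the two sides at B3LYP/def2-SVP//B3LYP-D3(BJ)/def2-SVP in the gas phase. Then you have a -3.1 kcal/mol reaction energy in electronic energy between the separate, relaxed molecules of the two sides at M06-2X/def2-TZVP//B3LYP-D3(BJ)/def2-SVP in the gas phase. The fourth level gives a -2.5 kcal/mol reaction energy in electronic energy between the separate, relaxed molecules of the two sides at ωB97M-V/def2-TZVP//B3LYP-D3(BJ)/def2-SVP in the gas phase.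

Back to the barrier, then, with each level placed beside the geometry's own, in the same order. Set against B3LYP-D3(BJ)/def2-SVP, B3LYP/def2-SVP//B3LYP-D3(BJ)/def2-SVP raises the barrier, counted from the separated molecules, by 5.5 kcal/mol, both in electronic energy in the gas phase. For the next level, set against B3LYP-D3(BJ)/def2-SVP, M06-2X/def2-TZVP//B3LYP-D3(BJ)/def2-SVP raises the barrier, counted from the separated molecules, by 8.9 kcal/mol, both in electronic energy in the gas phase. And for the fourth, set against B3LYP-D3(BJ)/def2-SVP, ωB97M-V/def2-TZVP//B3LYP-D3(BJ)/def2-SVP raises the barrier, counted from the separated molecules, by 10.9 kcal/mol, both in electronic energy in the gas phase.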